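`C/[N:9]=[CH:7]/[CH:4]=[C:3](/c1cccc([N+](=O)[O-])c1)[CH3:1]>>C[NH:9]/[CH:7]=[CH:4]\[C:3](c1cccc([N+](=O)[O-])c1)=[CH2:1]`

`COc1cccc(/[C:3](=[CH:4]/[CH:7]=[N:9]/C)[CH3:1])c1>>COc1cccc([C:3](/[CH:4]=[CH:7]\[NH:9]C)=[CH2:1])c1`

One class holds both reactions shown: taken from left to right as drawn, either one is a [1,5] sigmatropic shift of hydrogen from a methyl group, cis to the imine carbon and facing the lone pair of nitrogen, to the nitrogen of a 1-azadiene, giving a dienamine.

The 3-nitrophenyl member and the 3-methoxyphenyl member have the same reacting atoms, H1, C1, C3, C4, C7 and N9, and the same bonds change among them. On the left-hand side of each stands an azadiene: N9 is doubly bonded to C7, C3 is doubly bonded to C4, and C1 is a methyl carbon on C3 that carries H1. On the right-hand side of each stands a dienamine, with the former H1 on N9 and C1 as a methylene end. The right-hand side has H1-N9 as a new bond, and H1-C1 is lost. C1-C3 rises to a double bond, and C4-C7 rises to a double bond. C3-C4 drops to a single bond, and C7-N9 drops to a single bond. The one group that is changed is the substituent on the phenyl ring attached to C3: a nitro group in the 3-nitrophenyl member, a methoxy group in the 3-methoxyphenyl member. On each side this group stands on the ring carbon three bonds from C3, so it sits on no atom whose bonds change and next to none; it lies further off.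

Lower means more negative or less positive, and a lower member is named only where the two differ by more than 1.0 kcal/mol; either member's reaction energy is a difference between the reactant and the product, each at its lowest located minimum: right-hand side less left-hand side; gas phase and electronic energy are common to the four reaction energies; reactants and products keep the structures optimised at B3LYP-D3(BJ)/def2-SVP, at whichever level their energy is computed.

At B3LYP-D3(BJ)/def2-SVP the 3-nitrophenyl member shows a reaction energy of 2.0 kcal/mol, the 3-methoxyphenyl member one of 2.8 kcal/mol, 0.8 kcal/mol from each other: no lower member is named.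

For the reaction energy at B3LYP-D3(BJ)/def2-TZVP the calculation returns 1.7 kcal/mol for the 3-nitrophenyl member and 3.8 kcal/mol for the 3-methoxyphenyl member: a difference of 2.1 kcal/mol, and the 3-nitrophenyl member lies lower.

The difference, the 3-methoxyphenyl member's reaction energy less the 3-nitrophenyl member's, is what a formal exchange would cost or give: the 3-methoxyphenyl member's reaction forwards together with the 3-nitrophenyl member's backwards.

The shifts from B3LYP-D3(BJ)/def2-SVP to B3LYP-D3(BJ)/def2-TZVP are -0.3 kcal/mol (the 3-nitrophenyl member) and +1.0 kcal/mol (the 3-methoxyphenyl member); the difference reads +0.8 kcal/mol at B3LYP-D3(BJ)/def2-SVP and +2.1 kcal/mol at B3LYP-D3(BJ)/def2-TZVP and so changes by 1.3 kcal/mol.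

Within the class (161 counted pairs from 134 reactions), the median shift of a reaction energy is 0.4 kcal/mol in size, the median change of a difference 0.4 kcal/mol; eight in ten differences change by 1.1 kcal/mol or less; of 106 pairs with a lower member at B3LYP-D3(BJ)/def2-SVP, that member is still the lower at B3LYP-D3(BJ)/def2-TZVP in 95, the other one in none, and the call is too close in 11; this pair is one of the pairs counted for the class.

In the case of one more pair from this class, no correction is applied: the difference at B3LYP-D3(BJ)/def2-SVP is taken over at B3LYP-D3(BJ)/def2-TZVP, and eight times out of ten that misses by 1.1 kcal/mol or less; in 95 of the 106 ranked pairs the lower member stays the same; in this class one reaction energy alone shifts no more than a difference changes: 0.4 kcal/mol against 0.4 kcal/mol in the median; whether either level is right in itself, these counts do not say.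

For this pair the rule is off by 1.3 kcal/mol, a miss outside the 1.1 kcal/mol that covers eight pairs in ten; no ranking can be given at B3LYP-D3(BJ)/def2-SVP; at B3LYP-D3(BJ)/def2-TZVP the 3-nitrophenyl member is the lower.

How often such an estimate holds was counted on some computed cases of the class; for further cases it may hold less often.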